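Bonds to make and break in `CC(=O)[C:5]([C:3](C)=[O:6])=[C:4]=[O:2].CO[C:8]#[CH:7]>>CO[c:8]1[o:6][c:3](C)[c:5](C(C)=O)[c:4](=[O:2])[cH:7]1`: O6-C8 and C4-C7 are the two to make, and every other bond that changes stays in place with a new order. As drawn, from left to right, this step is a [4+2] cycloaddition of an alpha-oxoketene with an alkyne to a 4H-pyran-4-one.

Start with `CC(=O)[C:5](=[C:4]=[O:2])[C:3](C)=[O:6]`. C5 carries two acetyl groups and a double bond to C4, and C4 carries a double bond to O2: that is the ketene unit. One acetyl group reacts: its carbon is C3, its oxygen is O6, and its methyl group stays on C3. The other acetyl group has no labelled atom and stays on C5 as drawn. The reacting stretch of this molecule is the chain O6, C3, C5, C4, four atoms long.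

The partner, `[CH:7]#[C:8]OC`, is a terminal alkyne with the triple bond C8-C7; C8 carries a methoxy group and C7 carries the hydrogen. That gives two atoms to add to the four-atom chain. O6 bonds to C8, the methoxy end, and C4 bonds to C7, the hydrogen end. Along the chain, O6-C3 drops to a single bond, C3-C5 rises to a double bond, and C5-C4 drops to a single bond. C8-C7 drops from a triple to a double bond. C4-O2 is drawn as a double bond on both sides of the arrow.

The product, `CO[c:8]1[cH:7][c:4](=[O:2])[c:5](C(C)=O)[c:3](C)[o:6]1`, has one new six-membered ring of five carbons and one oxygen. In it O6 links C3 and C8; C8 bears the methoxy group, C7 its hydrogen, C3 its methyl group, C5 the acetyl group, and C4 the carbonyl oxygen O2.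

Both barriers count from the separated molecules, at B3LYP-D3(BJ)/def2-SVP in the gas phase, with geometries and harmonic frequencies of that level; in this class two molecules meet at the saddle point. Zero-point energy is what a molecule's vibrations keep at absolute zero; a barrier takes in its change from starting point to saddle point. In electronic energy 2.8 kcal/mol, with zero-point energy 3.9 kcal/mol: this reaction's correction comes to +1.1 kcal/mol. Over 239 counted reactions of the class: a median of +1.0 kcal/mol, +0.7 kcal/mol to +1.3 kcal/mol for four in five. A margin of 0.3 kcal/mol around the electronic barrier plus 1.0 kcal/mol took in at least four in five of these reactions: keep it for a further reaction. For this reaction the sum is 3.8 kcal/mol, the computed barrier 3.9 kcal/mol: a gap of 0.1 kcal/mol, inside the margin. With the geometries unchanged, a better level, ωB97M-V/def2-TZVP, gives this step an electronic barrier of 9.8 kcal/mol.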